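The first thought on seeing `C=CC[N+:7](=[CH2:8])[O-:5].CN(C)/[CH:3]=[CH:6]/C#N>>C=CC[N:7]1[CH2:8][C@H:3](N(C)C)[C@@H:6](C#N)[O:5]1` would be of an alkene strongly polarized by the groups on its two carbons. As drawn, from left to right, this step is a 1,3-dipolar cycloaddition of a nitrone to an alkene. Partner A is `C=CC[N+:7](=[CH2:8])[O-:5]`, which bears O5, N7 and C8, and partner B is `CN(C)/[CH:3]=[CH:6]/C#N`, which bears C3 and C6. In partner B, C3 carries the dimethylamino group, C6 carries the cyano group, and a double bond joins the two. In partner A, N7 is bound to O5 and to the methylene carbon C8; N7 has a positive formal charge and O5 a negative one. The drawn product `C=CC[N:7]1[CH2:8][C@H:3](N(C)C)[C@@H:6](C#N)[O:5]1` has a five-membered ring of O5, N7, C8, C3 and C6. To reach it, C8-C3 and O5-C6 form, while C8-N7 and C3-C6 each drop to a single bond.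

To the forecaster, C6 beside the cyano group would be the electron-rich carbon and C3 beside the amino nitrogen the electron-poor one. It reasoned that O5 would be the nucleophilic end of partner A and C8 its electrophilic end. The forecaster concluded that the pairing of C8 with C3 and O5 with C6 would be charge-mismatched, so the barrier should carry a penalty. The forecaster argued that the small methylene end of partner A would keep the barrier from being prohibitive. The forecaster reasoned that neither zwitterionic extreme would be stabilized in this pairing, so the transition state should stay fairly synchronous. The forecaster assumed that C8-C3 would run a little ahead of O5-C6 and that the dimethylamino group on C3 would slightly impede it. It guessed two long forming bonds of close length, with C8-C3 the shorter. With both bonds still long and the reaction moderately exergonic, the forecaster concluded that the transition state would be central.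

The calculation can now be set beside this reasoning, item by item. What follows is free energy (low modes after Grimme, 1 atm) at ωB97X-D/def2-TZVP on geometries from B3LYP-D3(BJ)/def2-SVP in the gas phase, with each barrier counted from the separated molecules, wherever nothing else is named. This step's numbers are for its exo transition state. For the step as a whole, the calculation arrives at a 1.8 kcal/mol reaction energy at ωB97X-D/def2-TZVP//B3LYP-D3(BJ)/def2-SVP in the gas phase, in free energy (low modes after Grimme, 1 atm), between the separate, relaxed molecules of the two sides. The climb to the transition state comes out as a 40.2 kcal/mol barrier at ωB97X-D/def2-TZVP//B3LYP-D3(BJ)/def2-SVP in the gas phase, in free energy (low modes after Grimme, 1 atm), above the separated molecules. The blind forecast of 27.0 kcal/mol for the barrier in free energy (low modes after Grimme, 1 atm) above the separated molecules at ωB97X-D/def2-TZVP//B3LYP-D3(BJ)/def2-SVP in the gas phase lies 13.2 kcal/mol under the calculated value.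

Turning to the frontier orbitals of the two partners, the calculation places the HOMO of partner B at -5.9 eV at B3LYP-D3(BJ)/def2-SVP and the LUMO of partner A at -0.8 eV at B3LYP-D3(BJ)/def2-SVP. Of the two possible pairings, the gap from the HOMO of partner B to the LUMO of partner A at B3LYP-D3(BJ)/def2-SVP, 5.1 eV, is smaller than the gap from the HOMO of partner A to the LUMO of partner B at B3LYP-D3(BJ)/def2-SVP, 5.8 eV.

The geometry of the saddle point comes next, one forming bond at a time. The optimised structure has C8-C3 measuring 1.92 Å at the transition state. The forecast of 2.18 Å for C8-C3 is 0.26 Å longer than the calculated value. In the ring of the product, this bond appears as C8-C3 measuring 1.56 Å at the product end of the path. The carbon-oxygen contact of the saddle point appears as O5-C6 measuring 2.15 Å at the transition state. The forecast of 2.22 Å for O5-C6 is 0.07 Å longer than the calculated value and counts as a hit.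

Lengths alone leave open how far each bond has come. By bond order is meant the Wiberg bond order in the IAO basis, by charge the IAO charge, at B3LYP-D3(BJ)/def2-SVP. The two new bonds stand at a C8-C3 bond order of 0.56 at the transition state and an O5-C6 bond order of 0.35. The bonds within the two partners stand at a C8-N7 bond order of 1.23, a C3-C6 bond order of 1.27 and an N7-O5 bond order of 1.25. In terms of progress, C8-C3 has made 58% of its change in bond order, and O5-C6 has made 36% of its change in bond order. C8-C3 is further along than O5-C6 at the transition state. The transition state is less synchronous than the forecaster expected. Along the path the bonds change in one stage. The two forming bonds have made 47% of their change in bond order on average at the transition state. The blind forecast that the transition state would be central holds: the transition state is central.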